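`CC(C)(C)O[C:3]([CH2:4][O:9][CH:7]=[CH2:8])=[CH2:5]`

Start with the ring of atoms in which the bonds change, class: at the saddle point of this step the reacting atoms form a ring of six atoms, a boat, and those six atoms are C3, C4, O9, C7, C8 and C5. Now take the reaction as drawn: `CC(C)(C)O[C:3]([CH2:4][O:9][CH:7]=[CH2:8])=[CH2:5]>>CC(C)(C)O[C:3](=[CH2:4])[CH2:5][CH2:8][CH:7]=[O:9]`. The step drawn here, read from left to right, is a Claisen-type [3,3]-sigmatropic rearrangement of an allyl vinyl or allyl aryl ether, sulfide or amine.

What do you have on the left? An open chain with two carbon-carbon double bonds. C7 and C8 make up a vinyl group on the ether oxygen O9. O9 is joined through the methylene carbon C4 to C3, and C3 carries the terminal methylene carbon C5 by a double bond. Trace the atoms in order and you go from C5 to C3, from C3 to C4, from C4 to O9, from O9 to C7 and from C7 to C8. The open place in that chain lies between C8 and C5.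

And on the right? Another open chain, this one an aldehyde at C7. From C7 you pass through two methylene carbons, C8 and C5, to C3, and C3 has a double bond to the terminal methylene carbon C4.

Which bonds change, then? C8-C5 forms, a new carbon-carbon bond between two methylene ends. O9-C4 breaks, and this cuts the chain at the ether oxygen. C7-O9 rises to a double bond, which gives you the aldehyde group. C4-C3 rises to a double bond as well. C8-C7 drops to a single bond, and C3-C5 drops to a single bond.

What else sits at the reacting atoms? C3 bears a tert-butoxy group, attached through its own oxygen, and that group stands outside the six reacting atoms. C3 is the middle carbon of the three-carbon unit C4, C3, C5, so the tert-butoxy group sits at the middle of that unit. C4, C5 and C8 each carry two hydrogens and no further group. C7 carries one hydrogen, and it keeps that hydrogen in the aldehyde. The tert-butoxy group stays on C3 from one side of the reaction to the other, so the product is an enol ether as well as an aldehyde.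

At B3LYP-D3(BJ)/def2-SVP in the gas phase: electronic energies, counted from the minimum at the reactant end of the path; a bond's progress is the share made of its change in Wiberg bond order between the path's two ends. 30.7 kcal/mol up to the saddle point, -23.0 kcal/mol from end to end of the path. The saddle point has C8-C5 at 2.43 Å (bond order 0.29) and O9-C4 at 1.94 Å (bond order 0.43). 42%: so far, on the mean, the two forming and breaking bonds have come at the saddle point; over 2,117 steps of the class, computed alike, the median is 44%, and the middle eight tenths run from 37% to 54%: this step lies inside that span. Cut in two at their median reaction energy, -16.3 kcal/mol, these steps part so: the more downhill half has its saddle points at a median of 41%, the other half at 46%: in this class the bonds have come less far at the saddle points of the more downhill steps; this step is of the more downhill half. Its class beside two others computed alike, in the order of their median reaction energies; each gives that median and the median of how far the bonds have come at the saddle points: 222 steps of the kind a diimide reduction of an alkene: -71.4 kcal/mol, 21%; this step's own class, 2,117 steps: -16.3 kcal/mol, 44%; 74 steps of the kind a loss of dinitrogen from a 2,5-disubstituted tetrazole to a nitrile imine: +20.4 kcal/mol, 68%. On a next step of this step's class allow for 10 points to either side of the class's median: eight of ten or more of its steps lie within that; less far the more downhill that next step is.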